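`C[CH2:8][OH:7].C/[N:2]=[CH:3]/c1cccnc1>>C[CH:8]=[O:7].C[NH:2][CH2:3]c1cccnc1`

`C[CH2:8][OH:7].CC(C)(C)/[CH:3]=[N:2]/C>>C[CH:8]=[O:7].CC(C)(C)[CH2:3][NH:2]C`

Taken from left to right as drawn, each of the two reactions is an uncatalysed transfer of two hydrogens from an alcohol to an imine.

The single change between the two reactions is the group on C3: a 3-pyridyl ring in the 3-pyridyl member, a tert-butyl group in the tert-butyl member. The left-hand side of each member holds ethanol and an imine. The right-hand side of each member holds ethanal and a secondary amine. Two bonds stand on the right-hand side that the left-hand side lacks: H8-C3 and H7-N2. Two bonds of the left-hand side are gone: H8-C8 and O7-H7. C8-O7 rises to a double bond, and C3-N2 drops to a single bond. The group sits on C3 on both sides, so it stands directly on an atom whose bonds change: on the left-hand side C3 is the imine carbon, on the right-hand side a methylene carbon between the group and N2. In the 3-pyridyl member the atom bonded to C3 is a ring carbon, and the ring nitrogen lies further off, separated from that carbon by one ring carbon. In the tert-butyl member the atom bonded to C3 is a quaternary carbon bearing three methyl groups.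

Lower means further towards the negative; at 1.0 kcal/mol or less apart, two reaction energies are too close to call; the reaction energies compared come from the single level B3LYP-D3(BJ)/def2-SVP, for the gas phase; the four numbers rest on the structures optimised at B3LYP-D3(BJ)/def2-SVP, on which the harmonic frequencies are computed at the same level; either member's reaction energy is a difference between the separate, relaxed molecules of the two sides: right-hand side less left-hand side; zero-point correction means adding, for each molecule, the energy that its harmonic vibrations keep at absolute zero. The 3-pyridyl member's reaction energy in electronic energy amounts to -2.7 kcal/mol, the tert-butyl member's to -5.6 kcal/mol; the tert-butyl member's reaction energy is the lower of the two, by 2.9 kcal/mol. In the zero-point-corrected energy the reaction energy of the 3-pyridyl member is -3.0 kcal/mol and that of the tert-butyl member -5.7 kcal/mol, so that the tert-butyl member lies 2.7 kcal/mol lower. The difference, the tert-butyl member's reaction energy less the 3-pyridyl member's, is what a formal exchange would cost or give: the tert-butyl member's reaction forwards together with the 3-pyridyl member's backwards. The 3-pyridyl member's reaction energy shifts by -0.3 kcal/mol between electronic energy and the zero-point-corrected energy; the tert-butyl member's shifts by -0.1 kcal/mol; the difference was -2.9 kcal/mol and becomes -2.7 kcal/mol: a change of 0.2 kcal/mol. From 126 reactions of this class 136 pairs were formed and counted: by size, reaction energies shift by 0.3 kcal/mol in the median and differences change by 0.2 kcal/mol; eight in ten differences change by no more than 0.3 kcal/mol; a lower member can be named in electronic energy in 93 pairs: in the zero-point-corrected energy the same member is lower in 92, the other in none, and the call is too close in 1; this pair was itself counted for the class. In the case of one more pair from this class, estimate the difference in the zero-point-corrected energy by the one in electronic energy; eight times out of ten the two lie within 0.3 kcal/mol; the lower member stays the lower in 92 of 93 pairs that can be ranked; for a single reaction energy the median shift is 0.3 kcal/mol: above a difference's 0.2 kcal/mol, yet under twice that; the counts compare one setting with the other and give no verdict on the harmonic treatment. Held against that rule, this pair's difference changes by 0.2 kcal/mol, within the rule's 0.3 kcal/mol; the tert-butyl member stays the lower member, in electronic energy and in the zero-point-corrected energy.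

How often such an estimate holds was counted on some computed cases of the class; for further cases it may hold less often.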